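Question: for the addition of `CC(C)C#[N+][O-]` to `C=C(C)Br`, what does a reading of the structures alone lead to for the barrier, the two forming bonds and the position of the transition state, and what does the calculation give for each?

The forecaster could see the two drawn molecules, the product `CC(C)C1=NO[C@](C)(Br)C1`, and the list of bonds that change. It could see no energy, no distance and no bond order. The labelled reaction is `CC(C)[C:1]#[N+:8][O-:7].C[C:4](Br)=[CH2:9]>>CC(C)[C:1]1=[N:8][O:7][C@:4](C)(Br)[CH2:9]1`. For naming, partner A is `CC(C)[C:1]#[N+:8][O-:7]`, which bears C1, O7 and N8, and partner B is `[CH2:9]=[C:4](C)Br`, which bears C4 and C9. As drawn, C1 carries an isopropyl group and is joined to N8, which is joined to O7; N8 has a formal positive charge and O7 a formal negative one. C9 is a methylene end, and C4 carries a methyl group and a bromine atom. Two bonds form: C1-C9 is a new bond, and O7-C4 is a new bond. The product contains a ring of five atoms.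

From this the forecaster reasoned as follows. It reasoned that the methylene end is open to approach and that the carbon of the dipole is the better orbital partner, so the carbon-carbon contact should be the closer of the two at the saddle point. The forecaster thought that the methyl group and the bromine atom push the oxygen outward, so the carbon-oxygen distance should come out the wider one. The forecaster argued that bromine makes the alkene more electrophilic and should thereby ease the barrier. It reasoned that the two substituents on the internal carbon should work the other way. The barrier was therefore expected in the usual range for additions of this kind. The forecaster judged the step to be exothermic, since a dipole and a pi bond are expected to turn into two sigma bonds and a ring. It reasoned that the transition state should then come early, with both new bonds expected to be long against their final values.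

Now the calculation, beginning with geometry. The reacting atoms form a ring of five atoms at the saddle point, which has a single imaginary frequency of 419i cm-1. The optimised structure has C1-C9 measuring 2.16 Å at the transition state, against C1-C9 measuring 1.51 Å at the product end of the path. On this carbon-carbon distance, the blind forecast of 2.20 Å for C1-C9 at the transition state was 0.04 Å too long, which counts as a hit. The other contact is found with O7-C4 measuring 2.40 Å, against O7-C4 measuring 1.39 Å at the product end of the path. The blind forecast of 2.50 Å for O7-C4 at the transition state was 0.10 Å too long, which counts as a hit.

The next question is how far the bonding has changed at this point. A convention is needed here: charges are IAO charges and bond orders are Wiberg bond orders in the IAO basis, at B3LYP-D3(BJ)/def2-SVP. By this measure C1-C9 has covered 32% of the way to its product bond order at the transition state, and O7-C4 has covered 19% of the way to its product bond order. Furthermore, on average the two forming bonds stand at 26% of their change in bond order. The bonds of the two partners that are already present show a C1-N8 bond order of 2.11, a C9-C4 bond order of 1.62 and an N8-O7 bond order of 1.40. As to where the saddle point lies on the path, the blind forecast that the transition state would be early holds: the saddle point is early.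

What remains is the energy. Its convention: unless something else is named, an energy here is an electronic energy at ωB97M-V/def2-TZVP on geometries from B3LYP-D3(BJ)/def2-SVP in the gas phase, and a barrier is counted from the separated molecules. The product side is reached with a -53.3 kcal/mol reaction energy in electronic energy between the separate, relaxed molecules of the two sides at ωB97M-V/def2-TZVP//B3LYP-D3(BJ)/def2-SVP in the gas phase. The cost of reaching the saddle point can be split between the partners: the 18.0 kcal/mol of electronic energy to distort partner A, the 5.5 kcal/mol of electronic energy to distort partner B and the electronic interaction energy of -13.8 kcal/mol between them add up to the barrier of 9.7 kcal/mol in electronic energy above the separated molecules at B3LYP-D3(BJ)/def2-SVP in the gas phase. Across the methods, the barrier in electronic energy above the separated molecules in the gas phase, always with the saddle point and the minima on both sides as optimised at B3LYP-D3(BJ)/def2-SVP, comes to 9.7 kcal/mol at B3LYP-D3(BJ)/def2-SVP, 12.6 kcal/mol at B3LYP-D3(BJ)/def2-TZVP, 9.9 kcal/mol at PBE0-D3(BJ)/def2-SVP, 16.6 kcal/mol at ωB97X-D/def2-TZVP and 14.5 kcal/mol at ωB97M-V/def2-TZVP. For the height of that climb, the blind forecast of 12.0 kcal/mol for the barrier in electronic energy above the separated molecules at ωB97M-V/def2-TZVP//B3LYP-D3(BJ)/def2-SVP in the gas phase was 2.5 kcal/mol too low.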